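A: Read the reactant `[CH2:1]=[CH:2][CH2:8][O:5][C:7](=[CH2:9])OC` as drawn. C7 carries a methoxy group, the methylene end C9 and the oxygen O5. O5 is bonded to C8, and C8 leads on to C2 and the terminal C1. Neither C1 nor C9 bears a substituent.

B: Which bonds change on the way to `C=CCCC(=O)OC`?

A: C9-C1 forms and O5-C8 breaks. C7-O5 rises to a double bond, and so does C8-C2. C9-C7 drops to a single bond, and so does C2-C1. The six reacting atoms make a ring in the transition state, a chair.

B: What would one expect for the height, from the structures alone?

A: The forecaster reasoned that C7 would turn partly positive while the bond from O5 to C8 loosens. It reasoned that the methoxy oxygen on C7 should steady this by donation, so the barrier should lie below that of a plain allyl vinyl ether. For the reaction energy, the forecaster argued that a carbon-carbon pi bond and a carbon-oxygen single bond would be traded for a carbonyl and a carbon-carbon single bond. It thought that an ester carbonyl should be especially strong, so the step was expected to release energy.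

B: Fix the convention before any energy.

A: Here it is: unless something else is named, an energy here is an electronic energy at ωB97M-V/def2-TZVP on geometries from B3LYP-D3(BJ)/def2-SVP in the gas phase, and a barrier is counted from the reactant at its lowest located minimum. The calculation gives a barrier of 24.5 kcal/mol in electronic energy above the reactant at its lowest located minimum at ωB97M-V/def2-TZVP//B3LYP-D3(BJ)/def2-SVP in the gas phase. On the height, the blind forecast of 26.0 kcal/mol for the barrier in electronic energy above the reactant at its lowest located minimum at ωB97M-V/def2-TZVP//B3LYP-D3(BJ)/def2-SVP in the gas phase came out 1.5 kcal/mol too high, which counts as a hit.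

B: And the reaction energy?

A: The calculation gives a reaction energy of -36.7 kcal/mol in electronic energy between the separate, relaxed molecules of the two sides at ωB97M-V/def2-TZVP//B3LYP-D3(BJ)/def2-SVP in the gas phase. On the reaction energy, the blind forecast of -23.0 kcal/mol for the reaction energy in electronic energy between the separate, relaxed molecules of the two sides at ωB97M-V/def2-TZVP//B3LYP-D3(BJ)/def2-SVP in the gas phase came out 13.7 kcal/mol too high.

B: From which other starting point can one count?

A: From the other starting point the calculation gives a barrier of 21.3 kcal/mol in electronic energy above the minimum at the reactant end of the path at ωB97M-V/def2-TZVP//B3LYP-D3(BJ)/def2-SVP in the gas phase.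

B: Now keep the saddle point and change the level.

A: The calculation finds that on this one geometry the barrier in electronic energy above the reactant at its lowest located minimum in the gas phase comes to 20.0 kcal/mol at B3LYP-D3(BJ)/def2-SVP, 26.6 kcal/mol at M06-2X/def2-SVP, 25.3 kcal/mol at M06-2X/def2-TZVP, 25.9 kcal/mol at ωB97M-V/def2-SVP and 24.5 kcal/mol at ωB97M-V/def2-TZVP. Against the geometry's own level, going from B3LYP-D3(BJ)/def2-SVP to M06-2X/def2-SVP//B3LYP-D3(BJ)/def2-SVP, in electronic energy in the gas phase, raises the barrier by 6.6 kcal/mol. With the other basis, going from B3LYP-D3(BJ)/def2-SVP to M06-2X/def2-TZVP//B3LYP-D3(BJ)/def2-SVP, in electronic energy in the gas phase, raises the barrier by 5.3 kcal/mol. Finally, going from B3LYP-D3(BJ)/def2-SVP to ωB97M-V/def2-SVP//B3LYP-D3(BJ)/def2-SVP, in electronic energy in the gas phase, raises the barrier by 5.9 kcal/mol.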